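`CCC[C@@H:7]1[CH2:4][CH:1]=[N:9]1>>CCC/[CH:7]=[N:9]/[CH:1]=[CH2:4]`

`Fc1ccc([C@@H:7]2[CH2:4][CH:1]=[N:9]2)cc1>>Fc1ccc(/[CH:7]=[N:9]/[CH:1]=[CH2:4])cc1`

The pair shown is made of two reactions of a single class: from left to right as drawn, a four-electron ring opening of a 1-azetine each time.

In both reactions the left-hand side is a four-membered ring of C1, C4, C7 and N9, and the right-hand side is an open chain running C4, C1, N9, C7. On the left-hand side C4 is the methylene carbon of the ring and C7 is the ring carbon that carries the group that varies. C4-C7 breaks, and the ring is gone. C4-C1 rises to a double bond and N9-C7 rises to a double bond, while C1-N9 drops to a single bond. The one group changed is the group on C7: a propyl group in the propyl member, a 4-fluorophenyl group in the 4-fluorophenyl member. On the left-hand side this group stands directly on C7, an end of the ring bond C4-C7 and a neighbour of N9. On the right-hand side it stands on the same atom, now a carbon of the double bond N9-C7. In the propyl member C7 is bonded to the end of a chain of three carbons; in the 4-fluorophenyl member it is bonded to a benzene ring whose fluorine stands opposite the ring carbon attached to C7.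

Lower means more negative or less positive, and a lower member is named only where the two differ by more than 1.0 kcal/mol; what is compared throughout is the electronic reaction energy at B3LYP-D3(BJ)/def2-SVP; one definition serves both members: right-hand side less left-hand side, taken between the reactant and the product, each at its lowest located minimum; the four numbers rest on the structures optimised in the gas phase. Taken in the gas phase, the reaction energy is -10.8 kcal/mol in the propyl member's case and -16.2 kcal/mol in the 4-fluorophenyl member's; the 4-fluorophenyl member's reaction energy is the lower of the two, by 5.4 kcal/mol. For the reaction energy in a conductor-like polarizable continuum model of acetonitrile the calculation returns -10.3 kcal/mol for the propyl member and -15.3 kcal/mol for the 4-fluorophenyl member; the difference comes to 5.0 kcal/mol, and the lower value belongs to the 4-fluorophenyl member. Run the 4-fluorophenyl member's reaction forwards and the propyl member's backwards, on paper: the energy of that exchange is the 4-fluorophenyl member's reaction energy less the propyl member's. The propyl member's reaction energy shifts by +0.5 kcal/mol between the gas phase and the conductor-like model of acetonitrile; the 4-fluorophenyl member's shifts by +0.9 kcal/mol; the difference between the two changes by 0.4 kcal/mol, from -5.4 kcal/mol to -5.0 kcal/mol. From 264 reactions of this class 313 pairs were formed and counted: the median shift of a reaction energy is 0.9 kcal/mol in size, the median change of a difference 0.4 kcal/mol; eight in ten differences change by 0.8 kcal/mol or less; of 232 pairs with a lower member in the gas phase, that member is still the lower in the conductor-like model of acetonitrile in 218, the other one in none, and the call is too close in 14; this pair is part of that count. In the case of one more pair from this class, estimate the difference in the conductor-like model of acetonitrile by the one in the gas phase; eight times out of ten the two lie within 0.8 kcal/mol; the lower member stays the lower in 218 of 232 pairs that can be ranked; the 0.4 kcal/mol of a difference compares with 0.9 kcal/mol for a reaction energy on its own: at least double; agreement between the two settings is counted; the accuracy of the continuum model is a separate matter. The rule, applied to this pair, misses by 0.4 kcal/mol, within the 0.8 kcal/mol allowed; in the gas phase as in the conductor-like model of acetonitrile, the lower reaction energy belongs to the 4-fluorophenyl member.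

How often such an estimate holds was counted on some computed cases of the class; for further cases it may hold less often.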